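In `CC/[N:7]=[CH:8]/[CH:1]=[C:9](/C)[O:5][SiH:2](C)C>>CC[N:7](/[CH:8]=[CH:1]\[C:9](C)=[O:5])[SiH:2](C)C`, the bond to be made is N7-Si2 and the bond to be broken is O5-Si2. The step drawn here, read from left to right, is a 1,5-shift of a silyl group from oxygen to nitrogen.

What is the reactant? It is an open chain with an imine at one end and a silyl enol ether at the other. N7 carries an ethyl group and is double-bonded to C8, which bears one hydrogen. C8 is single-bonded to C1, which also bears one hydrogen, and C1 is double-bonded to C9. C9 carries a methyl group and is single-bonded to O5. O5 is bonded to Si2, and Si2 bears one hydrogen and two methyl groups.

Which atoms lie between the two ends of the shift? Reading along the chain from O5, they are C9, C1 and C8, and N7 closes the row of five atoms. The hydrogen and the two methyl groups on Si2 stay where they are, as do the ethyl group on N7 and the methyl group on C9.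

What becomes of the bonds in between? Each of the four changes its order. N7-C8 drops to a single bond. C8-C1 rises to a double bond. C1-C9 drops to a single bond. C9-O5 rises to a double bond.

How are the ends placed as drawn? In the reactant, C8 and O5 stand on the same side of the double bond C1-C9.

What is new in the product? C9 is now a ketone carbon, with O5 as its carbonyl oxygen, and O5 bears no silicon. N7 now bears Si2, the ethyl group and C8, all through single bonds. The new double bond C8-C1 has N7 and C9 on the same side as drawn.

Both barriers count from the reactant at its lowest located minimum, at B3LYP-D3(BJ)/def2-SVP, with geometries and harmonic frequencies of that level, as an ideal gas at 298.15 K and 1 atm; in this class one molecule passes through the saddle point. Added here are the changes in zero-point energy and thermal enthalpy and the entropy term, which is minus the temperature times the change in entropy. The barrier goes from 2.4 kcal/mol in electronic energy to 4.1 kcal/mol in free energy: by +1.7 kcal/mol. One molecule keeps its translation and nearly all its rotation: the entropy term alone comes to +2.0 kcal/mol. 46 reactions of the class are counted: their median correction is +2.3 kcal/mol, and four of five run from +1.7 kcal/mol to +3.6 kcal/mol; here it lies at the lower end of that range. For a further reaction of the class: its electronic barrier plus 2.3 kcal/mol, margin 1.3 kcal/mol: enough in at least four of five counted reactions. Here: 4.7 kcal/mol by the sum, 4.1 kcal/mol by the calculation: 0.6 kcal/mol apart, inside the margin.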